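The bond to make in `C=[C:6]=[CH:5][N:2]=[CH2:7]>>C=[C:6]1[CH:5]=[N:2][CH2:7]1` is C7-C6; none has to break outright, and C5-C6, C5-N2 and C7-N2 change order. This step is classed by the bonds that change in it: a carbon-carbon bond forms, a carbon-nitrogen single bond becomes a double bond, a carbon-carbon double bond becomes a single bond and a carbon-nitrogen double bond becomes a single bond; the other members are steps that start from one molecule, taken from a public data set and computed anew, that share this pattern. The sorting looks at the changing bonds and at which of them share an atom, at nothing beyond in the molecule; the members hold up to 10 non-hydrogen atoms. The reactant `C=[C:6]=[CH:5][N:2]=[CH2:7]` is an open chain of five heavy atoms that carries hydrogen and nothing else as substituents. At one end a methylene group is double-bonded to C6, and C6 is double-bonded to C5, so C6 is the central carbon of an allene and bears no hydrogen. C5 bears one hydrogen and a single bond to N2. N2 bears no hydrogen and is double-bonded to C7, which makes it an imine nitrogen, and C7 is a methylene end with two hydrogens. In the step, C7-C6 forms between the imine end and the central allene carbon. C5-C6 drops to a single bond, C5-N2 rises to a double bond, and C7-N2 drops to a single bond. The product `C=[C:6]1[CH:5]=[N:2][CH2:7]1` has a new four-membered ring of C6, C5, N2 and C7. In it C6 bears the outer methylene group, C5 bears its hydrogen and the double bond to N2, and C7 is a ring methylene between N2 and C6. Geometries from B3LYP-D3(BJ)/def2-SVP; on them electronic energies in the gas phase, barriers from the minimum at the reactant end of the path. This step's barrier reads 32.7 kcal/mol at B3LYP/def2-SVP and 32.5 kcal/mol at B3LYP-D3(BJ)/def2-SVP, a move by -0.2 kcal/mol. That move has a median of -0.3 kcal/mol in its class (289 steps computed alike) and runs from -0.8 kcal/mol to +0.1 kcal/mol in eight of ten: this step lies inside that span. In the median the class hardly moves, by -0.3 kcal/mol: what matters is the allowance; for a next step of this class computed alike, add the class's median to its barrier at B3LYP/def2-SVP and allow 0.5 kcal/mol either way for the barrier at B3LYP-D3(BJ)/def2-SVP: eight of ten or more of the counted steps lay inside. This step's own two misses: 0.2 kcal/mol with nothing added, 0.1 kcal/mol with the median added (32.4 kcal/mol against 32.5 kcal/mol); the second is within the allowance. This step is one of the 289 steps counted.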